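`C/[C:6](O)=[C:1](/N)[CH:2]=O` is the one starting structure of the first reaction. `[C-:10]#[O+:3]` and `N[CH:4]1CC1C=O` are the two starting structures of the second reaction. The discussion reads from these drawings connectivity, groups and formal charges, and nothing beyond them.

The first reaction begins from an open chain of four carbon atoms. C6 carries a methyl group and a hydroxyl group and is joined to C1 by a double bond. C1 carries an amino group and the formyl carbon C2. C2 in turn holds a doubly bonded oxygen and the hydrogen H2. There is no ring in this molecule. Its product is `C[C@:6]1(O)[C:2](=O)[C@H:1]1N`, an isomer of the starting structure. Here C6, C2 and C1 make up a ring of three carbon atoms. C2 keeps its oxygen and is now the carbonyl carbon of a cyclopropanone. It is flanked by C6, with its methyl and hydroxyl groups, and by C1, with its amino group and the former H2. C6-C2 forms and closes the ring. C1-H2 forms and C2-H2 breaks: the hydrogen leaves the formyl carbon for the neighbouring carbon. C6-C1 drops to a single bond. The formyl group of the starting structure is gone at the end, and two stereocentres, at C6 and at C1, are drawn where the double bond stood. At the saddle point the reacting atoms C6, C1, C2 and H2 form a ring of four atoms.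

The second reaction begins from carbon monoxide, drawn with a triple bond between C10 and O3, a negative formal charge on the carbon and a positive one on the oxygen. Its partner is a cyclopropane, a ring of three carbon atoms. One ring carbon, C4, bears an amino group and the hydrogen H4. A neighbouring ring carbon bears a formyl group, and the remaining ring carbon is a methylene unit. The product is `N[C:4]1([CH:10]=[O:3])CC1C=O`. C4-C10 forms, C10-H4 forms, and C4-H4 breaks. Carbon monoxide has thereby entered between C4 and H4 and ends up in a second formyl group, in which C10 and O3 are drawn with a double bond and the formal charges are gone. C4 holds no hydrogen in the product; its four neighbours are the nitrogen, C10 and the two other ring carbons. The ring, the amino group and the original formyl group appear unchanged on both sides of the drawing. At the saddle point three of the four named atoms form a ring, and a bond that changes lies outside it.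

Read side by side, the drawings share several features. In each reaction two bonds form and one breaks. In each a hydrogen passes from one carbon to another, a carbon-carbon bond is made, and a single product with an amino group on a ring of three carbon atoms results. The drawings also part in many respects. The ring is made in the first reaction and is present from the start in the second reaction. A formyl group is used up in the first reaction, whereas one is created in the second reaction. A hydroxyl group, a methyl group and a carbon-carbon double bond appear in the first reaction alone, and formal charges in the second reaction alone. On the count of what goes in, two molecules go into the second reaction, one into the first reaction; in both a hydrogen is among the atoms whose bonds form or break.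

The first reaction's barriers are counted from the minimum at the reactant end of the path, the second's from the separated molecules; all stand at ωB97M-V/def2-TZVP on geometries from B3LYP-D3(BJ)/def2-SVP in the gas phase. A frequency calculation at B3LYP-D3(BJ)/def2-SVP gives the zero-point and thermal terms; the temperature is 298.15 K. For the first reaction, in kcal/mol: 84.0 in electronic energy, 80.3 with zero-point energy, 80.2 as an enthalpy, 80.8 as a free energy (harmonic, 1 atm), 80.6 as a free energy (low modes after Grimme, 1 M). The barrier of the second reaction, kind by kind, in kcal/mol: 84.1 (electronic energy), 83.0 (with zero-point energy), 82.6 (enthalpy), 92.2 (free energy, harmonic, 1 atm), 90.6 (free energy, low modes after Grimme, 1 M). From 1 atm to 1 M: the second reaction's free-energy barrier, in which two molecules become one saddle point, falls by 1.9 kcal/mol at 298.15 K (RT ln 24.46); the first reaction's, in which one species goes in, stays as it is. What is left of the last step once the standard state is set aside, about -0.1 in the first reaction and about +0.3 kcal/mol in the second, is the low modes' treatment after Grimme.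

For the ring closure of the open chain and the insertion of carbon monoxide, the calculation finds that the two barriers, within 1.0 kcal/mol of each other in electronic energy, lie 10.0 kcal/mol apart in free energy (low modes after Grimme, 1 M), the second reaction's the higher. A hydrogen passes from carbon to carbon in each case, and zero-point energy shifts the first reaction's barrier by -3.7 and the second reaction's by -1.1 kcal/mol; 2.6 kcal/mol lies between the two steps, and the lower one is the first reaction's. Counting one molecule on the one side and two on the other, going from enthalpy to free energy (harmonic, 1 atm) moves the second reaction's barrier by +9.6 and the first reaction's by +0.6 kcal/mol: the second reaction's step is the higher by 9.0 kcal/mol. Where the open chain is still one structure at its saddle point, the first reaction's step from enthalpy to free energy (harmonic, 1 atm), +0.6 kcal/mol, by its parts: 0.0 from translation, 0.0 from rotation, +0.6 kcal/mol from vibrations. Carbon monoxide and the cyclopropane are one structure at their saddle point, and of the second reaction's step of +9.6 kcal/mol from enthalpy to free energy (harmonic, 1 atm), translation gives +10.5, rotation +2.7, the vibrations -3.6 kcal/mol. Set side by side, translation and rotation, the motion of whole molecules, move the second reaction's barrier by +13.2 and the first reaction's by 0.0 kcal/mol: in the second reaction the vibrations give back a part of what the lost motion costs. As in 100 of 100 pairs of this kind, the reaction from two molecules has the higher step from enthalpy to free energy. Where two molecules must meet, the saddle point has less freedom of motion than the separate molecules; the entropy lost, times the temperature, adds to the free-energy barrier.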